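I begin with what the forecaster could see. It had the structures, the bonds that change, the level, the medium and the question asked. It could see no number of the calculation: no energy, no length, no bond order. So I stand where it stood, with the drawing alone. The step as drawn: `O=[N+:8]([O-])[C:9]1([C:1](=[O:2])[O-:6])CC(C(F)F)(C(F)F)C1>>[O:2]=[C:1]=[O:6].[O-][N+:8]([O-])=[C:9]1CC(C(F)F)(C(F)F)C1`

The step drawn here, read from left to right, is a loss of carbon dioxide from a nitroacetate anion.

I read the left side. The reactant holds a four-membered ring. One ring carbon, C9, carries two groups: the nitro group through N8 and the carboxylate group through C1. The formal negative charge of the carboxylate stands on O6. Two methylene carbons join C9 to a further ring carbon, and that carbon bears two difluoromethyl groups.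

Now the right side. Carbon dioxide stands there as O2, C1 and O6, and the ring stays whole. C1-C9 breaks. It is the one bond that the drawing breaks, and none forms. O6-C1 rises to a double bond. C9-N8 rises to a double bond. The nitrogen now has two negatively charged oxygens drawn on it.

What barrier and what saddle point would a reader of this drawing arrive at? The forecaster reasoned that the electron pair of C1-C9 would stay on C9. The forecaster argued that the nitro group would spread that charge over its two oxygens. It thought this should ease the step. Two structural costs were expected on the other side. The forecaster judged that a double bond leaving a four-membered ring would be costly. It reasoned that C9 would resist flattening inside the ring. It argued that the carboxylate would be well solvated by the continuum, and that spreading the charge would be less favourable at the transition state. The forecaster concluded that the barrier would come from a balance of all of these.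

The forecaster pictured the carboxylate group bending toward linearity at the saddle point with the nitro group partly flattened. It guessed a length for C1-C9 from that picture. It concluded that the transition state would be central, since the new carbon-nitrogen double bond should be unfinished there.

Now I turn to the calculation. The path has a single stage. The saddle point has a single imaginary frequency of 350i cm-1. How high is it? Energies are given in electronic energy at ωB97X-D/def2-TZVP//B3LYP-D3(BJ)/ma-def2-SVP (with p functions on hydrogen) in a conductor-like polarizable continuum model of water and a barrier is counted from the reactant at its lowest located minimum, unless something else is named; the geometries were optimised in that medium too. With the saddle point and the minima on both sides kept as optimised at B3LYP-D3(BJ)/ma-def2-SVP (with p functions on hydrogen), the barrier in electronic energy above the reactant at its lowest located minimum in a conductor-like polarizable continuum model of water comes to 14.9 kcal/mol at B3LYP-D3(BJ)/ma-def2-SVP (with p functions on hydrogen), 12.7 kcal/mol at B3LYP-D3(BJ)/def2-TZVP, 16.5 kcal/mol at M06-2X/def2-TZVP, 18.4 kcal/mol at ωB97M-V/def2-TZVP and 17.2 kcal/mol at ωB97X-D/def2-TZVP. The blind forecast of 21.0 kcal/mol for the barrier in electronic energy above the reactant at its lowest located minimum at ωB97X-D/def2-TZVP//B3LYP-D3(BJ)/ma-def2-SVP (with p functions on hydrogen) in a conductor-like polarizable continuum model of water turned out 3.8 kcal/mol too high. Across the step as drawn, the calculation has a 13.3 kcal/mol reaction energy in electronic energy between the separate, relaxed molecules of the two sides at ωB97X-D/def2-TZVP//B3LYP-D3(BJ)/ma-def2-SVP (with p functions on hydrogen) in a conductor-like polarizable continuum model of water.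

Next comes the bond that breaks. The path opens with C1-C9 measuring 1.60 Å at the reactant end of the path. The optimised saddle point has C1-C9 measuring 2.30 Å at the transition state. The forecast of 2.15 Å for C1-C9 turned out 0.15 Å too short, which counts as a hit.

What happens on the two carbons of that bond? By bond order is meant the Wiberg bond order in the IAO basis, by charge the IAO charge, at B3LYP-D3(BJ)/ma-def2-SVP (with p functions on hydrogen). I start from 0.51 e on C1 at the reactant end of the path and 0.02 e on C9. Then I move to 0.63 e on C1 at the transition state and -0.07 e on C9.

How far has each bond come? The breaking bond shows a C1-C9 bond order of 0.21. C1-C9 has covered 76% of the way to its product bond order. Toward the nitro group I find a C9-N8 bond order of 1.27. In the departing group I find an O6-C1 bond order of 1.81 and an O2-C1 bond order of 1.81. One question remains, the look of the saddle point. The blind forecast that the transition state would be central does not hold: the saddle point is late.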